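Picture what goes through a forecaster's head on seeing these two structures. The forecaster thought at once of an acetyl group changing its seat while a small ring closes. Let me put the structures before you so that you can follow. The reactant is `[H]/N=[C:6](\N[C:7](C)=[O:8])[C:2](C)=O` and the product is `[H]/N=[C:6]1\N[C@:7]1(C)[O:8][C:2](C)=O`. Read the labels with me. C6 is the carbon that bears the imine nitrogen. It is bonded to the acetyl carbon C2 and, through a nitrogen, to the amide carbon C7, whose oxygen is O8. What must happen? C6-C2 breaks. C2-O8 forms, so the amide oxygen ends up as an ester oxygen. C6-C7 forms, and that gives a three-membered ring of C6, the nitrogen and C7 in the product. C7-O8 drops to a single bond.

Now the reasoning. The forecaster argued that several bonds changing in one motion should cost a great deal of energy. It reasoned that cutting a bond between two trigonal carbons and closing so small a ring would both push the barrier up. The forecaster thought that the amide would give up its stabilisation as C7 became tetrahedral. In the forecaster's view the acetyl carbon should be a mediocre partner for the amide oxygen, and nothing nearby would steady any separation of charge, though this last premise is probably mistaken, as the amide nitrogen's lone pair can steady a positive charge on C7. The forecaster concluded that the product would lie high above the reactant. From that it inferred that the transition state should look like the product, with the new bonds already short. The forecaster expected the ring bond to be the longer of the two new bonds, since it thought that ring closure would trail the acyl shift.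

Where do the atoms stand at the saddle point? The reacting atoms form a ring of four atoms there. In the optimised structure you find C6-C7 measuring 1.76 Å at the transition state. On that ring bond, the forecast of 1.95 Å for C6-C7 is 0.19 Å longer than the calculated value. The acetyl carbon and the oxygen come next, with C2-O8 measuring 1.80 Å. The forecast of 1.85 Å for C2-O8 is 0.05 Å longer than the calculated value and counts as a hit. The bond being given up shows C6-C2 measuring 2.08 Å.

How far has each bond come? A word on terms before we count: by bond order is meant the Wiberg bond order in the IAO basis, by charge the IAO charge, at B3LYP-D3(BJ)/def2-SVP. For the ring bond, C6-C7 has made 48% of its change in bond order at the transition state, and for the bond to oxygen, C2-O8 has made 36% of its change in bond order. The guess that the ring bond would be the longer and less advanced of the two new bonds does not hold. For the bond that is given up, C6-C2 has made 67% of its change in bond order. Put the three side by side and on average the three forming and breaking bonds stand at 51% of their change in bond order. That brings us to the position of the saddle point on the path: the blind forecast that the transition state would be late does not hold: this is a central transition state.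

How high is the climb? You need the convention for the energies: barriers are counted from the minimum at the reactant end of the path; unless something else is named they are given in electronic energy, in the gas phase, at M06-2X/def2-TZVP//B3LYP-D3(BJ)/def2-SVP. Between the two ends the calculation finds a 31.5 kcal/mol reaction energy in electronic energy between the minima at the two ends of the path at M06-2X/def2-TZVP//B3LYP-D3(BJ)/def2-SVP in the gas phase. The saddle point itself stands for a barrier of 91.1 kcal/mol in electronic energy above the minimum at the reactant end of the path at M06-2X/def2-TZVP//B3LYP-D3(BJ)/def2-SVP in the gas phase. As for the height, the blind forecast of 55.0 kcal/mol for the barrier in electronic energy above the minimum at the reactant end of the path at M06-2X/def2-TZVP//B3LYP-D3(BJ)/def2-SVP in the gas phase lies 36.1 kcal/mol under the calculated value.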